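A: The forecaster could see the two drawn structures, the list of bonds that change, the method and the medium. It saw no energy, no distance, no bond order. The starting ring is `C[C@H]1COC=N1`, the ring after the step is `C[C@H]1[CH-][O+]=CN1`.

B: With labels, please.

A: `C[C@@H]1[N:1]=[CH:9]O[CH2:3]1>>C[C@@H]1[NH:1][CH:9]=[O+][CH-:3]1`. The ring has five atoms. N1 is doubly bonded to C9, C9 is bonded to the ring oxygen, and the oxygen is bonded to C3. The carbon that bears the methyl group sits between C3 and N1.

B: And what has to happen?

A: C3-H3 breaks and N1-H3 forms. In the drawing of the product C3 carries a formal negative charge and the ring oxygen a formal positive one, now doubly bonded to C9. N1 has become an amine nitrogen, now singly bonded to C9.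

B: Only one carbon separates C3 from N1. What ring does the moving hydrogen close?

A: A ring of four atoms: C3, H3, N1 and the methyl-bearing carbon.

B: What did the forecaster make of that?

A: The forecaster reasoned that a hydrogen passing over four centres would have poor overlap between the breaking and the forming bond. It thought that the methyl group would be a spectator, and that the ring oxygen would do nothing to help the moving hydrogen. The forecaster judged that the charge-separated product should lie well above the neutral ring.

B: And from there to the saddle point?

A: The forecaster argued that so costly a step should put the transition state late. It expected the bond from carbon to the hydrogen to be stretched a good way, and it expected the bond to nitrogen to be close to its final length. For the barrier the forecaster reasoned that the cost of the four-centre geometry and the cost of making the product would combine, so a very high value should result.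

B: Then the geometry. Where do the two bonds start and finish?

A: The calculation gives C3-H3 at 1.10 Å at the reactant end of the path, and N1-H3 at 1.01 Å at the product end of the path.

B: And at the saddle point?

A: There the calculation finds N1-H3 at 1.29 Å and C3-H3 at 1.67 Å at the transition state. As for the course of the path, the path runs in one stage.

B: How far along are the bonds by bond order? Say what you mean by that.

A: On definitions, charges are IAO charges and bond orders are Wiberg bond orders in the IAO basis, at B3LYP-D3(BJ)/def2-SVP. By that measure the two forming and breaking bonds have made 59% of their change in bond order on average at the transition state. The third bond on the list comes out with a C9-N1 bond order of 1.38.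

B: Does charge collect on the carbon?

A: The calculation gives C3 with a charge of -0.07 e at the reactant end of the path, and then C3 with a charge of -0.16 e at the transition state.

B: Now the energies. State the convention.

A: For what comes next, the level is M06-2X/def2-TZVP//B3LYP-D3(BJ)/def2-SVP in the gas phase and the energies are given in electronic energy, unless something else is named; a barrier is counted from the minimum at the reactant end of the path. The calculation gives a reaction energy of 64.0 kcal/mol in electronic energy between the minima at the two ends of the path at M06-2X/def2-TZVP//B3LYP-D3(BJ)/def2-SVP in the gas phase.

B: And the height of the saddle point?

A: The calculation gives an 83.3 kcal/mol barrier in electronic energy above the minimum at the reactant end of the path at M06-2X/def2-TZVP//B3LYP-D3(BJ)/def2-SVP in the gas phase.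

B: Then go through the guesses one at a time. The new bond to nitrogen?

A: On that length, the blind forecast of 1.22 Å for N1-H3 at the transition state came out 0.07 Å too short, which counts as a hit.

B: The bond to carbon?

A: There, the forecast of 1.55 Å for C3-H3 came out 0.12 Å too short, which counts as a hit.

B: The place of the saddle point on the path?

A: On that point, the blind forecast that the transition state would be late does not hold: the saddle point is central.

B: And the barrier?

A: On the energy, the blind forecast of 65.0 kcal/mol for the barrier in electronic energy above the minimum at the reactant end of the path at M06-2X/def2-TZVP//B3LYP-D3(BJ)/def2-SVP in the gas phase came out 18.3 kcal/mol too low.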